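`COC(=O)C[N+:9](=[CH2:1])[O-:4].N#CC[CH:6]=[CH2:7]`

Start with the bonds you have to make and break, C1-C6 and O4-C7 among them, and read them off the reaction as drawn: `COC(=O)C[N+:9](=[CH2:1])[O-:4].N#CC[CH:6]=[CH2:7]>>COC(=O)C[N:9]1[CH2:1][C@@H:6](CC#N)[CH2:7][O:4]1`. The step drawn here, read from left to right, is a 1,3-dipolar cycloaddition of a nitrone to an alkene.

What are the two molecules? On the left you have the nitrone, `[CH2:1]=[N+:9]([O-:4])CC(=O)OC`. Its nitrogen N9 carries the formal plus charge. N9 is double-bonded to the methylene carbon C1 and single-bonded to O4, which carries the formal minus charge, and its third substituent is a methylene group leading to a methyl ester group. Beside it stands the alkene, `[CH2:7]=[CH:6]CC#N`. Its double bond joins C6 to the terminal methylene carbon C7, and C6 bears one hydrogen and a cyanomethyl group.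

Which bonds are new? C1-C6 forms between the methylene end of the nitrone and the substituted alkene carbon, and O4-C7 forms between the oxygen and the terminal alkene carbon. And the two double bonds? C1-N9 drops to a single bond, and C6-C7 drops to a single bond. Does anything break outright? As drawn, nothing does.

The product, `COC(=O)C[N:9]1[CH2:1][C@@H:6](CC#N)[CH2:7][O:4]1`, has a new five-membered ring of N9, C1, C6, C7 and O4. Both formal charges are gone, and C6, now a stereocentre, bears the cyanomethyl group.

In this class two molecules meet at the saddle point; level, geometries and harmonic frequencies: B3LYP-D3(BJ)/def2-SVP; ideal gases, 298.15 K, 1 atm each; barriers count from the separated molecules. This step's numbers are for its exo transition state, which lies above the endo one. To reach a free energy of activation the electronic barrier is corrected for zero-point energy, for thermal enthalpy and, through minus the temperature times its change, for entropy. For this step the calculation gives 5.6 kcal/mol in electronic energy and 20.5 kcal/mol in free energy: its correction is +14.9 kcal/mol. Two molecules become one unit at the saddle point, so free motion turns into vibration: the entropy term alone comes to +13.9 kcal/mol. Four in five of 318 counted steps of the class show a correction from +13.6 kcal/mol to +15.5 kcal/mol, median +14.6 kcal/mol; this step's correction lies inside that range. To estimate a further step of this class, add 14.6 kcal/mol to its electronic barrier and expect to be within 1.0 kcal/mol, as for at least four in five counted steps. Checked on this step itself: 20.2 kcal/mol from the rule, 20.5 kcal/mol from the calculation, a distance of 0.3 kcal/mol, inside the margin.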